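An alkyl group hopping from carbon to oxygen: that is what the forecaster thought on seeing the structures. I start there too. The reactant is `CC/C(C)=N\C(N)=O`, and the whole step reads `C/[C:9](=[N:4]/[C:6](N)=[O:1])[CH2:3]C>>C[C-:9]=[N+:4]=[C:6](N)[O:1][CH2:3]C`. I trace the atoms. C3 is the methylene carbon of the ethyl group on C9. C9 is doubly bonded to N4. N4 is bonded to C6, and C6 carries the amino group and the doubly bonded O1. In the step C3-C9 breaks. C3-O1 forms. The reacting atoms O1, C6, N4, C9 and C3 make a ring of five. The product as drawn has a negative formal charge on C9 and a positive one on N4.

Now the forecast, told briefly. The forecaster reasoned that a primary carbon would be a poor migrating group. It reasoned that such a carbon should carry two partial bonds badly, so that C3-C9 would have to stretch a good way while C3-O1 still gave no real bonding. The forecaster judged that the charge-separated product should get no help from a solvent or a partner, and it thought that the methyl group on the anionic carbon should hurt. The forecaster concluded that the step should be strongly uphill. From that it inferred that the transition state should be late and look like the product. The barrier was expected to be very high.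

I turn to the geometry of the saddle point. I take the forming bond. The calculation gives a C3-O1 distance of 1.91 Å at the transition state, to be set beside a C3-O1 distance of 1.43 Å at the product end of the path. On this length: the blind forecast of 2.02 Å for C3-O1 at the transition state came out 0.11 Å too long, which counts as a hit.

Next, the breaking bond. The calculation gives a C3-C9 distance of 1.52 Å at the reactant end of the path. At the saddle point it gives a C3-C9 distance of 2.57 Å at the transition state. On this length: the forecast of 2.30 Å for C3-C9 came out 0.27 Å too short.

Lengths alone do not tell me how far each bond has come. I need bond orders. A convention for those: bond orders are Wiberg bond orders in the IAO basis and charges are IAO charges, at B3LYP-D3(BJ)/def2-SVP. By that count, C3-O1 stands at 48% of its change in bond order at the transition state, and C3-C9 stands at 68% of its change in bond order. I average the pair: on average the two forming and breaking bonds stand at 58% of their change in bond order. The calculation also gives a synchronicity of 0.83 at the transition state. On where the saddle point lies along the way: the blind forecast that the transition state would be late does not hold: the transition state is central.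

How does the charge move while C3 travels? On the carbon that is left the calculation gives a charge of 0.23 e on C9 at the reactant end of the path and a charge of -0.10 e on C9 at the transition state. On the migrating carbon it gives a charge of -0.26 e on C3 at the reactant end of the path and a charge of -0.07 e on C3 at the transition state.

Now the energies. I fix the convention: barriers are counted from the minimum at the reactant end of the path; unless something else is named they are given in electronic energy, in the gas phase, at M06-2X/def2-TZVP//B3LYP-D3(BJ)/def2-SVP. For the two ends of the path, the calculation gives a reaction energy in electronic energy between the minima at the two ends of the path at M06-2X/def2-TZVP//B3LYP-D3(BJ)/def2-SVP in the gas phase that comes to 66.7 kcal/mol. How high is the climb? The calculation gives a barrier of 99.7 kcal/mol in electronic energy above the minimum at the reactant end of the path at B3LYP-D3(BJ)/def2-SVP in the gas phase. With another functional on the same structures it gives a barrier of 103.0 kcal/mol in electronic energy above the minimum at the reactant end of the path at ωB97M-V/def2-TZVP//B3LYP-D3(BJ)/def2-SVP in the gas phase. Finally it gives a barrier of 105.1 kcal/mol in electronic energy above the minimum at the reactant end of the path at M06-2X/def2-TZVP//B3LYP-D3(BJ)/def2-SVP in the gas phase. On that barrier: the blind forecast of 62.0 kcal/mol for the barrier in electronic energy above the minimum at the reactant end of the path at M06-2X/def2-TZVP//B3LYP-D3(BJ)/def2-SVP in the gas phase came out 43.1 kcal/mol too low.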